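The bonds to make and to break in `C[C:8]1=[CH:9][CH2:1][CH2:10][CH:7]=[C:12]1F.Cl[C:6]#[CH:5]>>C[c:8]1[cH:9][cH:1][cH:10][cH:7][c:12]1F.Cl[CH:6]=[CH2:5]` are these: H1-C5 and H10-C6 form, H1-C1 and C10-H10 break. The step drawn here, read from left to right, is a transfer of two hydrogens from a cyclohexadiene to an alkyne, drawn as one step. What do you have on the left? One molecule, `C[C:8]1=[CH:9][CH2:1][CH2:10][CH:7]=[C:12]1F`, is a six-membered carbon ring. Going round it you meet C8, C9, C1, C10, C7, C12. It carries two double bonds, C8-C9 and C7-C12, and the ring atoms C8 and C12 are neighbours that link them. C8 bears a methyl group, and C12 bears fluorine. C1 and C10 are the two adjacent methylene carbons of the ring. Each has two hydrogens, and you keep your eye on one of each pair: H1 on C1, H10 on C10. The other molecule, `[CH:5]#[C:6]Cl`, is chloroethyne, with the triple bond C5-C6. C6 bears the chlorine, and C5 bears one hydrogen. What is new on the right? The ring in `C[c:8]1[cH:9][cH:1][cH:10][cH:7][c:12]1F` is a benzene ring, and C1 and C10 each bear one hydrogen. And `[CH2:5]=[CH:6]Cl` is chloroethene: C5-C6 is a double bond, C5 bears two hydrogens, one of them the former H1, and C6 bears chlorine and the former H10. The two barriers told here count from the separated molecules; in this class two molecules meet at the saddle point; all at B3LYP-D3(BJ)/def2-SVP, geometries and harmonic frequencies too, as ideal gases at 298.15 K and 1 atm each. A free energy of activation holds more than the electronic barrier: the changes in zero-point energy and thermal enthalpy, and the entropy change times minus the temperature. In free energy the barrier of this step reads 29.6 kcal/mol, in electronic energy 22.0 kcal/mol: they differ by the correction, +7.6 kcal/mol. The entropy term alone comes to +11.0 kcal/mol: at the saddle point two molecules move as one unit, and free motion has turned into vibration. In the 46 steps counted for this class the median correction is +7.6 kcal/mol, four in five from +7.1 kcal/mol to +9.1 kcal/mol; this step's correction lies inside that range. For a further step of the class: its electronic barrier plus 7.6 kcal/mol, margin 1.5 kcal/mol: enough in at least four of five counted steps. Applied here the rule yields 29.6 kcal/mol, the calculation 29.6 kcal/mol; that leaves 0.0 kcal/mol, which is inside the margin. B3LYP-D3(BJ)/def2-SVP puts this step's electronic barrier too low: on the same geometries ωB97M-V/def2-TZVP gives 32.8 kcal/mol.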